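Start from what sits on the reacting atoms. In the diene `[CH2:9]=[CH:7]/[CH:3]=[CH:6]/Br` the four carbons C6, C3, C7 and C9 form the chain; C6 bears the bromine, and C9 is an unsubstituted methylene end. In the alkene `N#C/[CH:5]=[CH:1]\C#N` both C5 and C1 bear a cyano group, on the same side of the double bond.

Which bonds must change? C9-C5 forms and C6-C1 forms, so a ring closes. C7-C3 rises to a double bond. C9-C7 drops to a single bond, C3-C6 drops to a single bond, and C5-C1 drops to a single bond. The product is `N#C[C@H]1[C@H](Br)C=CC[C@H]1C#N`, a ring of six atoms as drawn, and the approach treated is the exo one.

How high should the climb be? The forecaster reasoned that the two cyano groups bring the empty orbital of the alkene closer in energy to the filled orbital of the diene. It reasoned that the barrier should therefore lie below that of a pair without such groups. The bromine was expected neither to help nor to hinder much.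

How much energy should be released? The forecaster reasoned that two pi bonds turn into two sigma bonds, and it expected the conjugation given up by the dicyanoalkene to trim the release slightly.

Now the convention: the level is ωB97M-V/def2-TZVP//B3LYP-D3(BJ)/def2-SVP in the gas phase and the energies are given in electronic energy, unless something else is named; a barrier is counted from the separated molecules. The saddle point stands at a barrier in electronic energy above the separated molecules at ωB97M-V/def2-TZVP//B3LYP-D3(BJ)/def2-SVP in the gas phase that comes to 18.5 kcal/mol. On the height of the climb, the blind forecast of 17.0 kcal/mol for the barrier in electronic energy above the separated molecules at ωB97M-V/def2-TZVP//B3LYP-D3(BJ)/def2-SVP in the gas phase came out 1.5 kcal/mol too low, which counts as a hit. The blind forecast of -38.0 kcal/mol for the reaction energy in electronic energy between the separate, relaxed molecules of the two sides at ωB97M-V/def2-TZVP//B3LYP-D3(BJ)/def2-SVP in the gas phase came out 11.5 kcal/mol too high.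

What does the kind of energy do to this number? Zero-point energy is the vibrational energy that a molecule keeps even in its lowest state. With it the calculation has a barrier in electronic energy with zero-point energy above the separated molecules at ωB97M-V/def2-TZVP//B3LYP-D3(BJ)/def2-SVP in the gas phase that comes to 20.2 kcal/mol. For the enthalpy, going from electronic energy to enthalpy at B3LYP-D3(BJ)/def2-SVP in the gas phase moves the barrier, counted from the separated molecules, by 0.9 kcal/mol, which counts as about the same. Next comes a barrier in free energy (harmonic, 1 atm) above the separated molecules at ωB97M-V/def2-TZVP//B3LYP-D3(BJ)/def2-SVP in the gas phase that comes to 33.1 kcal/mol. With the other treatment of the low modes the result is a barrier in free energy (low modes after Grimme, 1 atm) above the separated molecules at ωB97M-V/def2-TZVP//B3LYP-D3(BJ)/def2-SVP in the gas phase that comes to 33.7 kcal/mol. At the other standard state the same saddle point has a barrier in free energy (low modes after Grimme, 1 M) above the separated molecules at ωB97M-V/def2-TZVP//B3LYP-D3(BJ)/def2-SVP in the gas phase that comes to 31.8 kcal/mol.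

What do other levels give on the same geometries? Side by side, on the geometries optimised at B3LYP-D3(BJ)/def2-SVP, the saddle point's and those of the minima on both sides, the barrier in electronic energy above the separated molecules in the gas phase comes to 12.5 kcal/mol at B3LYP-D3(BJ)/def2-SVP, 14.7 kcal/mol at M06-2X/6-31G(d), 10.5 kcal/mol at PBE0-D3(BJ)/def2-SVP, 16.9 kcal/mol at ωB97X-D/def2-SVP and 18.5 kcal/mol at ωB97M-V/def2-TZVP. Against the level of the geometry, in electronic energy in the gas phase, the change from B3LYP-D3(BJ)/def2-SVP to M06-2X/6-31G(d)//B3LYP-D3(BJ)/def2-SVP raises the barrier, counted from the separated molecules, by 2.3 kcal/mol. In electronic energy in the gas phase, the change from B3LYP-D3(BJ)/def2-SVP to PBE0-D3(BJ)/def2-SVP//B3LYP-D3(BJ)/def2-SVP lowers the barrier, counted from the separated molecules, by 2.0 kcal/mol. Finally, in electronic energy in the gas phase, the change from B3LYP-D3(BJ)/def2-SVP to ωB97X-D/def2-SVP//B3LYP-D3(BJ)/def2-SVP raises the barrier, counted from the separated molecules, by 4.5 kcal/mol.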